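`CCc1c([C:6](CC)=[O:4])nnc2nccn12.[FeH2:5]<-1<-2(<-[P:2](C(C)C)(CC[NH:9]2CC[P:7]1(C(C)C)C(C)C)C(C)C)<-[C-]#[O+]`

A: On both sides of the step, the fused pair of rings stays whole, a six-membered ring joined to a five-membered ring, and its ethyl group stays on it. Fe5 keeps H5a, P2 and P7, and N9 keeps its ethylene bridges to P2 and P7.

B: Show me the step. `CCc1c([C:6](CC)=[O:4])nnc2nccn12.[FeH2:5]<-1<-2(<-[P:2](C(C)C)(CC[NH:9]2CC[P:7]1(C(C)C)C(C)C)C(C)C)<-[C-]#[O+]>>CCc1c([C@@H:6](CC)[O-:4])nnc2nccn12.[FeH+:5]<-1<-2(<-[C-]#[O+])<-[P:7](C(C)C)(CC[NH:9]1CC[P:2]2(C(C)C)C(C)C)C(C)C`

A: The step is the shift of a hydride from a pincer complex of iron to a carbonyl group, as far as the ion pair.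

B: Do the two drawn partners begin apart?

A: The two drawn molecules lie together as one complex at the start. Behind energies and geometries stands a neural network potential named OrbMol v2.

B: Where in the cycle are we?

A: This is a single step of the cycle, from a complex treated as already formed.

B: What sits on Fe5?

A: The ligands of Fe5 at the start include carbon monoxide and an amine pincer with two diisopropylphosphino arms. In the drawing an arrow marks a bond for which the ligand gives both electrons.

B: Which spin state applies?

A: The complex was taken as a singlet throughout.

B: Which atoms move? C6 carries O4, an ethyl group and a ring carbon.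

A: By the drawing, C6-H5b forms while Fe5-H5b breaks.

B: Does H5b part from the metal entirely?

A: It is not drawn, but at the end H5b is still held by Fe5 as well.

B: And what becomes of H9?

A: H9 stays on N9, and at the end it holds O4 in an ion pair, and its own move was not followed.

B: What shape do we have along the way?

A: Bond lengths at the start and the end are left out, as too few were checked. C6-H5b is 1.71 Å at the saddle, and Fe5-H5b stands at 1.67 Å in the transition state.

B: What about O4 and its neighbours?

A: O4-C6 is 1.25 Å in the transition structure, and O4···H9 stands at 1.89 Å in the transition state. N9-H9 comes to 1.03 Å at the saddle point.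

B: And around the iron?

A: Fe5-H5a stands at 1.54 Å at the saddle point. Fe5-P2 comes to 2.21 Å at the transition state, and Fe5-P7 is 2.20 Å at the transition state.

B: Now for the energies.

A: OrbMol v2 approximates ωB97M-V/def2-TZVPD; a small network trained at that level on similar steps corrected its electronic energies.

B: On what scale do we read them?

A: Numbers mean gas-phase electronic energy, measured from the starting form. This step carries a barrier that comes to 6.1 kcal/mol. The barrier starts from one conformer and arrangement of the partners, and a lower one is not ruled out.

B: Where does the step finish?

A: Counted from the start, the final form is 3.1 kcal/mol lower. The second minimum then faces 9.2 kcal/mol for the reverse step.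

B: What must a reader keep in mind with these figures?

A: Electronic energies include no zero-point energy, and a hydrogen moves in this step.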